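`c1cc(OC)cc2[o:4][c:6]([c:2](c21)[CH:1]=O)-[c:5]1[cH:9]cc(c[c:3]1[O:7]C)O`

A: The part that moves is the substituted benzene ring on C6, which turns about C6-C5 in this molecule: `c1cc(OC)cc2[o:4][c:6]([c:2](c21)[CH:1]=O)-[c:5]1[cH:9]cc(c[c:3]1[O:7]C)O`

B: No bond forms or breaks: this is a turn around the bond linking two aromatic rings, by way of the flat form.

A: Of the four atoms beside the axis, C2 bears an acyl carbon, O4 is bare, C3 bears a methoxy group and C9 bears a hydrogen. Who supplied the numbers?

B: The origin of the energies and coordinates is a neural network potential, OrbMol v2.

A: The forecaster, with only the drawing and the motion to go on, weighed conjugation between the electron-rich benzene ring and the electron-poor furan ring, which favoured a flat arrangement, against the contacts on both flanks. In the flat form the motion passes through, H9 pushed into the formyl group and O7 sat beside O4, their lone pairs repelling. The forecaster judged the oxygen contact mild, as the furan ring splays its substituents outward, and took the H9 contact as the main strain, partly relieved by the formyl group tilting and the outer angles opening. The opposite flat form pressed the methoxy group against the formyl group, which looked much worse, so the forecaster chose the first as the easy route. The start was therefore taken as a clearly twisted minimum, with the methoxy side leaning toward O4 and the formyl group staying roughly in the furan plane, the twist balancing lost conjugation against the contacts. Reaching the flat form was reckoned to cost the H9 strain and the oxygen repulsion, offset by regained conjugation, and with the formyl and methoxy groups free to adjust, the forecaster settled on a moderate barrier.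

B: Which way did the ring pass?

A: At the transition state C2 faces C9 and O4 faces C3. The twist about C6-C5 reads 0° at the transition state, against about 55° in the form it leaves and about 55° in the form it reaches. The torsion angle C2-C6-C5-C3 measures 180° at the transition state.

B: Which contacts tighten?

A: Where C2 passes C9, H1···H9 closes to 1.74 Å at the transition state. At the saddle point, where O4 meets C3, O4···O7 is down to 2.50 Å.

B: What do the bond and the angle at the pivot read?

A: C6-C5 stands at 1.47 Å at the saddle, against 1.46 Å in the form it leaves and 1.46 Å in the form it reaches. The angle C6-C5-C3 reads 124° at the transition state, against 121° in the form it leaves and 121° in the form it reaches.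

B: What does the energy say?

A: The zero is the starting form, in gas-phase electronic energy.

B: The turn costs a barrier of 7.1 kcal/mol.

A: The barrier rests on one starting conformer.

B: How do the two ends compare?

A: The end minus the start is 0.1 kcal/mol, too little to call one the lower.

B: What stands behind those energies?

A: The potential mimics ωB97M-V in def2-TZVPD.

B: How did the forecast fare on the barrier?

A: For the barrier the forecast came to 5.5 kcal/mol, 1.6 kcal/mol too low.

B: And on the twist?

A: On the twist at the start the forecaster offered 42°, which is about 13° too narrow.

B: What is left open?

A: The passage with C2 facing C3 was not computed.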